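On seeing the structures, the forecaster thought of a ring closure in which the three nitrogen atoms of one molecule add across the carbon-carbon double bond of the other. The drawn reaction is `C[N:6]=[N+:5]=[N-:2].C[C:7](C)=[CH:1]C=O>>C[N:6]1[N:5]=[N:2][C@H:1](C=O)[C:7]1(C)C`. As drawn, N6 bears a methyl group, C7 bears two methyl groups, and C1 bears the aldehyde group and one hydrogen. The product is a ring of five atoms that holds N6, N5, N2, C1 and C7.

The forecaster reasoned that the aldehyde group would pull electron density out of the double bond, and that C1 would be the carbon best able to take up partial negative charge. The forecaster mistook N2 for the nucleophilic end of the nitrogen chain, which in an azide is the substituted nitrogen, here N6, and it reasoned that N2 would reach C1 readily. The forecaster argued that the meeting of the methyl-bearing N6 with the doubly methylated C7 would be costly, and by the same mistake about the chain it thought N6 the weaker nucleophile of the two ends, though N6 is the stronger. It expected, for these reasons, that N2-C1 would be the shorter and N6-C7 the longer of the two contacts at the transition state. For the barrier, the forecaster reasoned that the nitrogen component would be a poor reagent for this kind of ring closure, that the trisubstituted double bond would resist attack at C7, and that a cost in lost freedom of motion would come on top. The forecaster pictured a transition state roughly midway in bond formation, which it would call central.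

Now to the calculation. For the naming of the two molecules, partner A is `C[N:6]=[N+:5]=[N-:2]`, which bears N2, N5 and N6, and partner B is `C[C:7](C)=[CH:1]C=O`, which bears C1 and C7. The reacting atoms form a ring of five atoms at the transition state, with the aldehyde carbonyl group s-cis to the reacting C1-C7 double bond, and the path runs in one stage.

The geometry comes next. The optimised saddle point has N6-C7 at 2.05 Å at the transition state. On this contact, the forecast of 2.40 Å for N6-C7 came out 0.35 Å too long. The other contact appears as N2-C1 at 2.23 Å. The forecast of 2.12 Å for N2-C1 came out 0.11 Å too short, which counts as a hit. Set side by side, N2-C1 at the transition state, 2.23 Å, is longer than N6-C7, 2.05 Å. The forecast that N2-C1 would be the shorter contact does not hold.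

How far have the two contacts come as bonds? A word on definitions is needed here: the charges are IAO charges and the bond orders are of Wiberg's kind, in the IAO basis, at B3LYP-D3(BJ)/def2-SVP. By this count, N6-C7 has made 40% of its change in bond order at the transition state, and N2-C1 has made 32% of its change in bond order. On average the two forming bonds stand at 36% of their change in bond order. As to where the saddle point lies along the path, the blind forecast that the transition state would be central does not hold: the transition state is early.

What remains is the height of the climb. The convention: what follows is free energy (low modes after Grimme, 1 M) at ωB97M-V/def2-TZVP on geometries from B3LYP-D3(BJ)/def2-SVP in the gas phase wherever nothing else is named, with each barrier counted from the complex of the two partners. At the simpler electronic stage the cost can be taken apart, and the 20.7 kcal/mol of electronic energy to distort partner A, the 9.9 kcal/mol of electronic energy to distort partner B and the electronic interaction energy of -18.4 kcal/mol between them add up to the barrier of 12.2 kcal/mol in electronic energy above the separated molecules at B3LYP-D3(BJ)/def2-SVP in the gas phase. Between the two molecules, the electronic distortion energy of partner B at B3LYP-D3(BJ)/def2-SVP in the gas phase, 9.9 kcal/mol, is smaller than that of partner A, 20.7 kcal/mol. The calculation then arrives at a barrier of 25.7 kcal/mol in free energy (low modes after Grimme, 1 M) above the complex of the two partners at ωB97M-V/def2-TZVP//B3LYP-D3(BJ)/def2-SVP in the gas phase. Against that value, the blind forecast of 28.0 kcal/mol for the barrier in free energy (low modes after Grimme, 1 M) above the complex of the two partners at ωB97M-V/def2-TZVP//B3LYP-D3(BJ)/def2-SVP in the gas phase came out 2.3 kcal/mol too high.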